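`[CH:9]#[N+:2][NH-:4].COC(=O)O[CH:3]=[CH2:1]`

Notes to self on this cycloaddition. The bonds that have to be made: C9-C3 forms and N4-C1 forms. Nothing is marked as breaking. Among the bonds already there, C3-C1 drops to a single bond and C9-N2 drops from a triple to a double bond, as the drawings show.

The structures. One partner is `[CH:9]#[N+:2][NH-:4]`, a chain of three heavy atoms: C9 is bonded to N2, and N2 is bonded to N4. N2 carries the formal positive charge and N4 the formal negative one. The other partner is `COC(=O)O[CH:3]=[CH2:1]`, where C3 is the alkene carbon bearing the oxygen of the methyl carbonate group and C1 is the methylene end. The product is `COC(=O)O[C@@H:3]1[CH:9]=[N:2][NH:4][CH2:1]1`, a ring of five atoms as drawn, going C3, C9, N2, N4, C1 and back to C3. In it C3 is a stereocentre that still holds the carbonate oxygen, and the formal charges are gone. The whole thing in one line: `[CH:9]#[N+:2][NH-:4].COC(=O)O[CH:3]=[CH2:1]>>COC(=O)O[C@@H:3]1[CH:9]=[N:2][NH:4][CH2:1]1`.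

At the saddle point the reacting atoms form a ring of five atoms, made up of C9, N2 and N4 from one partner with C3 and C1 from the other.

Questions I want answered while walking the path. Where on the path does the transition state lie? Does one of the two new bonds run ahead of the other there? Does the path have an intermediate stop, or does it go through in one go? How high is the barrier?

Conventions, written down once so I do not mix them up later: charges are IAO charges and bond orders are Wiberg bond orders in the IAO basis. Also, the level is B3LYP-D3(BJ)/def2-SVP in the gas phase and the energies are given in electronic energy, unless something else is named; a barrier is counted from the complex of the two partners.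

Start at the reactant end and look at the two gaps that have to close, carbon to carbon on one side and nitrogen to carbon on the other. In the calculation, at 4% of the stretch of the path in which the bonds change the electronic energy at B3LYP-D3(BJ)/def2-SVP in the gas phase is 5.9 kcal/mol above the complex of the two partners, with C9-C3 at 2.67 Å (bond order 0.07), N4-C1 at 2.62 Å (0.07).

Next thing to look at is the top of the profile, with the same two distances. The computed path shows that at 35% of that stretch the energy is 11.8 kcal/mol, with C9-C3 at 2.30 Å (bond order 0.28), N4-C1 at 2.32 Å (0.27). This is the saddle point itself: the transition state comes at 35% of the stretch of the path in which the bonds change. On the character of that structure, judged by how far the bond changes have come, the transition state is early.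

Now the question about the two new bonds. C9-C3 and N4-C1 are about equally far along at the transition state. Where each one passes its midpoint is worth writing down too: C9-C3 is half changed at 51% of the stretch of the path in which the bonds change, and N4-C1 is half changed at 52% of that stretch. As for the overall shape, the path runs in one stage.

The barrier. Along the path's own profile the calculation finds a barrier in electronic energy above the complex of the two partners at B3LYP-D3(BJ)/def2-SVP in the gas phase that comes to 11.8 kcal/mol. A single-point check on the same geometries yields a barrier in electronic energy above the complex of the two partners at ωB97M-V/def2-TZVP//B3LYP-D3(BJ)/def2-SVP in the gas phase that comes to 12.9 kcal/mol.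

Finally the product end, where the thing to check is the closed ring and the two new bonds in it: at 97% of the stretch of the path in which the bonds change the electronic energy at B3LYP-D3(BJ)/def2-SVP in the gas phase is 43.9 kcal/mol below the complex of the two partners, with C9-C3 at 1.61 Å (bond order 0.95), N4-C1 at 1.67 Å (0.91).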